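The step as drawn is `COC(=O)[N-:2]/[N+:4](C)=[N:7]/C.C[Se][CH:8]=[CH2:9]>>COC(=O)[N:2]1[N:4](C)[N:7](C)[CH2:9][C@H:8]1[Se]C`. As a bench chemist, I look at what hangs on each reacting atom. The left-hand partner is a chain of three nitrogens. N2 carries the formal negative charge and the ester group, N4 carries the formal positive charge and a methyl group, and N7 carries a methyl group. On the alkene, C8 bears the methylseleno group and C9 is a bare methylene end.

The step drawn here, read from left to right, is a 1,3-dipolar cycloaddition of an azimine to an alkene. N7-C9 forms and N2-C8 forms, so a ring of five atoms closes through N2, N4, N7, C9 and C8. N7-N4 drops to a single bond, and so does C9-C8. In the product, the selenium group stands on C8, right next to N2 and its ester. The transition state in this calculation is the exo one, with the methylseleno group as reference group.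

How high is the barrier to this step? From where is it counted, and how far does the figure move with the method and with a solvent around the molecules?

For the convention used here, energies are given in electronic energy at ωB97M-V/def2-TZVP//B3LYP-D3(BJ)/def2-SVP in the gas phase, unless something else is named, and a barrier is counted from the separated molecules. For this step the calculation finds a barrier in electronic energy above the separated molecules at ωB97M-V/def2-TZVP//B3LYP-D3(BJ)/def2-SVP in the gas phase that comes to 13.6 kcal/mol.

The reactant end of the path is a minimum of its own, the complex of the two partners, which makes a second starting point. From there the step has a barrier in electronic energy above the complex of the two partners at ωB97M-V/def2-TZVP//B3LYP-D3(BJ)/def2-SVP in the gas phase that comes to 22.8 kcal/mol. How far apart do the two zeros lie? Counted from the complex of the two partners the barrier in electronic energy at B3LYP-D3(BJ)/def2-SVP in the gas phase is 12.6 kcal/mol higher than counted from the separated molecules. One caution: in a basis of this size each partner borrows the other's basis functions once the two are close, which lowers the complex and the transition state by a few kcal/mol against the separated molecules (basis-set superposition).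

Now keep the structures fixed and change only the method. Side by side, the barrier in electronic energy above the separated molecules in the gas phase, always with the saddle point and the minima on both sides as optimised at B3LYP-D3(BJ)/def2-SVP, comes to 5.8 kcal/mol at B3LYP-D3(BJ)/def2-SVP, 15.3 kcal/mol at B3LYP/6-31G(d), 5.5 kcal/mol at B3LYP-D3(BJ)/6-31G(d), 13.8 kcal/mol at M06-2X/def2-TZVP and 13.6 kcal/mol at ωB97M-V/def2-TZVP. Taking the shifts one at a time, going from B3LYP-D3(BJ)/def2-SVP to B3LYP/6-31G(d)//B3LYP-D3(BJ)/def2-SVP, in electronic energy in the gas phase, raises the barrier, counted from the separated molecules, by 9.5 kcal/mol. Next, going from B3LYP-D3(BJ)/def2-SVP to B3LYP-D3(BJ)/6-31G(d)//B3LYP-D3(BJ)/def2-SVP, in electronic energy in the gas phase, moves the barrier, counted from the separated molecules, by 0.3 kcal/mol, which counts as about the same. The third comparison is this: going from B3LYP-D3(BJ)/def2-SVP to M06-2X/def2-TZVP//B3LYP-D3(BJ)/def2-SVP, in electronic energy in the gas phase, raises the barrier, counted from the separated molecules, by 8.0 kcal/mol.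

Continuum solvent comes last, with two models for each of two solvents. Starting with the first solvent, going from the gas phase to a conductor-like polarizable continuum model of acetonitrile at B3LYP-D3(BJ)/def2-SVP, in electronic energy, raises the barrier, counted from the separated molecules, by 4.2 kcal/mol. Alongside that, going from the gas phase to the SMD (solvation model based on density) continuum model of acetonitrile at B3LYP-D3(BJ)/def2-SVP, in electronic energy, raises the barrier, counted from the separated molecules, by 3.1 kcal/mol. Turning to the second solvent, going from the gas phase to a conductor-like polarizable continuum model of toluene at B3LYP-D3(BJ)/def2-SVP, in electronic energy, raises the barrier, counted from the separated molecules, by 2.4 kcal/mol. Likewise, going from the gas phase to the SMD (solvation model based on density) continuum model of toluene at B3LYP-D3(BJ)/def2-SVP, in electronic energy, raises the barrier, counted from the separated molecules, by 1.2 kcal/mol.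

That leaves the question of where the step leads. The step has a reaction energy in electronic energy between the minima at the two ends of the path at B3LYP-D3(BJ)/def2-SVP in the gas phase that comes to -26.1 kcal/mol. The path shows a reaction energy in electronic energy between the minima at the two ends of the path at ωB97M-V/def2-TZVP//B3LYP-D3(BJ)/def2-SVP in the gas phase that comes to -30.9 kcal/mol.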